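Which bonds have to be made and broken, and between which named atoms, in the step `C1C[C:4](=[O+:2][O-:5])C1.Clc1cccc(C[SH:6])c1>>Clc1cccc(C[S:6][C:4]2([O:2][OH:5])CCC2)c1`? The step drawn here, read from left to right, is an addition of the S-H bond of a single thiol molecule across a carbonyl oxide, computed in the gas phase. Two bonds have to be made, C4-S6 and O5-H6, and one has to be broken, S6-H6. The left side holds two separate molecules. One of them is built on a four-membered carbon ring and is neutral overall, with two formal charges of opposite sign. Its carbon C4 is drawn with a double bond to O2. O2 bears the formal positive charge and is bonded to the terminal oxygen O5, which bears the formal negative charge and carries no hydrogen. The other molecule is a thiol: S6 carries H6 and a methylene group, and that methylene stands on a benzene ring with a chlorine atom in the meta position. The right side holds one molecule. In it, the new bond C4-S6 joins the sulfur of the thiol to the carbon of the oxide, and C4-O2 drops to a single bond. The former H6 stands on O5 through the new bond O5-H6, and the two oxygens form a hydroperoxy group attached to C4 through O2. C4 thus carries a sulfur and an oxygen on one carbon. S6 is drawn with two bonds to carbon, and neither oxygen bears a formal charge on this side. Throughout this class two molecules become one; energies, geometries and harmonic frequencies alike come from B3LYP-D3(BJ)/def2-SVP, gas phase; a reaction energy here is the product side's energy less the reactant side's, taken between the separate, relaxed molecules of the two sides; each species counts as an ideal gas at 1 atm, 298.15 K; what is called the entropy term is minus the temperature times the change of entropy: plus where entropy is lost, minus where it is gained. In electronic energy the reaction energy is -50.4 kcal/mol, in free energy -32.5 kcal/mol: this step's correction comes to +17.9 kcal/mol. +14.0 kcal/mol is the entropy term by itself: two freely moving molecules have become one, which trades translation and rotation for vibration; beside the entropy term stands +3.9 kcal/mol of zero-point energy and thermal enthalpy. Taking every class together, over 30,148 computed steps in which two molecules become one, none larger than 28 non-hydrogen atoms, the middle one of the corrections is +18.1 kcal/mol; four in five stay between +16.0 kcal/mol and +19.8 kcal/mol; without a class to go by, the rule by the count of molecules gives the estimate: the electronic reaction energy plus 18.1 kcal/mol, with a margin of 2.1 kcal/mol. The margin is too narrow for some kinds of joining, though, whose correction is only about 15 kcal/mol. Taken by itself, this class has 92 counted steps with a median correction of +17.8 kcal/mol, and +17.0 kcal/mol to +19.1 kcal/mol holds four in five; this step's own correction lies inside that range. The class's own rule puts the reaction energy in free energy of a further step of the class at its electronic reaction energy plus 17.8 kcal/mol, margin 1.3 kcal/mol (how far that range reaches from its median: at least four in five of the counted steps stay within that margin); both margins are on the correction between the two kinds of energy, neither on the level's own error. This step by the count of molecules: -32.3 kcal/mol, against -32.5 kcal/mol from the calculation, a gap of 0.2 kcal/mol, inside the count's margin of 2.1 kcal/mol. With the class's median instead, -50.4 kcal/mol plus 17.8 kcal/mol makes -32.6 kcal/mol, 0.1 kcal/mol away from the computed -32.5 kcal/mol, inside the class's margin of 1.3 kcal/mol; of the two the class's rule lands nearer.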